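Question: what is the barrier to the addition of `O=[C:2]=[CH:8]F` to `CC(C)OC[CH:1]=[O:5]`, and how does the quoted number change with the level of theory and the solvent model?

In `O=[C:2]=[CH:8]F`, a fluorine and a hydrogen sit on C8, which is doubly bonded to C2, and C2 also carries a terminal oxygen. In `CC(C)OC[CH:1]=[O:5]`, the carbonyl carbon C1 carries a hydrogen and a methylene group bearing an isopropoxy group, while O5 is the carbonyl oxygen. Two new bonds form, C8-C1 and C2-O5. C8-C2 and C1-O5 each drop to a single bond. The product `CC(C)OC[C@H]1OC(=O)[C@H]1F` is a lactone with a four-membered ring.

From the structures one would expect O5 to attack C2 first. The forecaster reasoned that the fluorine on C8 would make C2 more electrophilic and would support negative character on C8. The forecaster thought that a neutral oxygen nucleophile with no Lewis acid would still have to pay for charge separation and for distorting both molecules. It concluded that these costs would keep a real barrier in place. For the overall energy, the forecaster reasoned that trading two pi bonds for two sigma bonds should release much energy, and that the four-membered ring would take back a large part of it. It expected the net result to be clearly downhill.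

What follows is electronic energy at ωB97M-V/def2-TZVP on geometries from B3LYP-D3(BJ)/def2-SVP in the gas phase wherever nothing else is named, with each barrier counted from the separated molecules. For this saddle point the calculation finds a barrier in electronic energy above the separated molecules at ωB97M-V/def2-TZVP//B3LYP-D3(BJ)/def2-SVP in the gas phase that comes to 11.0 kcal/mol. The blind forecast of 24.0 kcal/mol for the barrier in electronic energy above the separated molecules at ωB97M-V/def2-TZVP//B3LYP-D3(BJ)/def2-SVP in the gas phase was 13.0 kcal/mol too high. Between the two ends of the step lies a reaction energy of -46.5 kcal/mol in electronic energy between the separate, relaxed molecules of the two sides at ωB97M-V/def2-TZVP//B3LYP-D3(BJ)/def2-SVP in the gas phase. The blind forecast of -21.0 kcal/mol for the reaction energy in electronic energy between the separate, relaxed molecules of the two sides at ωB97M-V/def2-TZVP//B3LYP-D3(BJ)/def2-SVP in the gas phase was 25.5 kcal/mol too high.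

Now the structures stay fixed and only the method changes. Keeping the structures of the saddle point and of the minima on both sides as B3LYP-D3(BJ)/def2-SVP gave them, the barrier in electronic energy above the separated molecules in the gas phase is 6.9 kcal/mol at B3LYP-D3(BJ)/def2-SVP, 10.2 kcal/mol at B3LYP-D3(BJ)/def2-TZVP, 7.4 kcal/mol at PBE0-D3(BJ)/def2-TZVP, 10.8 kcal/mol at ωB97X-D/def2-SVP and 11.0 kcal/mol at ωB97M-V/def2-TZVP. Each figure can also be set against the level that produced the geometries. Here, going from B3LYP-D3(BJ)/def2-SVP to B3LYP-D3(BJ)/def2-TZVP//B3LYP-D3(BJ)/def2-SVP, in electronic energy in the gas phase, raises the barrier, counted from the separated molecules, by 3.3 kcal/mol. Next, going from B3LYP-D3(BJ)/def2-SVP to ωB97X-D/def2-SVP//B3LYP-D3(BJ)/def2-SVP, in electronic energy in the gas phase, raises the barrier, counted from the separated molecules, by 3.9 kcal/mol. The third comparison is this: going from B3LYP-D3(BJ)/def2-SVP to PBE0-D3(BJ)/def2-TZVP//B3LYP-D3(BJ)/def2-SVP, in electronic energy in the gas phase, moves the barrier, counted from the separated molecules, by 0.5 kcal/mol, which counts as about the same.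

Continuum solvent comes in last. Going from the gas phase to a conductor-like polarizable continuum model of acetonitrile at B3LYP-D3(BJ)/def2-SVP, in electronic energy, raises the barrier, counted from the separated molecules, by 1.7 kcal/mol. Under the second model of that solvent, going from the gas phase to the SMD (solvation model based on density) continuum model of acetonitrile at B3LYP-D3(BJ)/def2-SVP, in electronic energy, moves the barrier, counted from the separated molecules, by 0.7 kcal/mol, which counts as about the same. Turning to the other solvent, going from the gas phase to a conductor-like polarizable continuum model of toluene at B3LYP-D3(BJ)/def2-SVP, in electronic energy, moves the barrier, counted from the separated molecules, by 1.0 kcal/mol, which counts as about the same. And under its second model, going from the gas phase to the SMD (solvation model based on density) continuum model of toluene at B3LYP-D3(BJ)/def2-SVP, in electronic energy, moves the barrier, counted from the separated molecules, by 0.5 kcal/mol, which counts as about the same.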